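`C[C@H:5]([CH2:1]C#N)[O:2][CH:7]=[O:9]`

How far along its path does the saddle point of this step lie, and where does that stand among the steps of its class?

C5 of the reactant `C[C@H:5]([CH2:1]C#N)[O:2][CH:7]=[O:9]` bears a methyl group, a hydrogen and the ester oxygen O2, and it is a stereocentre as drawn. Its neighbour C1 is a methylene carbon that bears the cyano group and two hydrogens, one of them H1. O2 links C5 to the formyl carbon C7, which bears a hydrogen of its own and the carbonyl oxygen O9. The reactant is a formate ester, with the cyano group one carbon away from the carbon that carries the ester oxygen. The right-hand side of the step holds two molecules: the nitrile `C/[CH:5]=[CH:1]\C#N` and formic acid `[O:2]=[CH:7][OH:9]`. All three species are neutral as drawn.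

As drawn, from left to right, this step is an ester pyrolysis (syn elimination of an acid from a carboxylic or carbonic ester).

The reacting atoms are C1, C5, H1, O2, C7 and O9, and six bonds among them change. Two bonds break and one forms. H1 passes from C1 to the carbonyl oxygen: H1-C1 breaks and H1-O9 forms. C5-O2 breaks as well, and this parts the formyl fragment from the carbon chain. On the chain, C1-C5 rises to a double bond. The methyl group stays on C5 and the cyano group stays on C1, and each of these two carbons keeps one hydrogen in the nitrile. The stereocentre at C5 is gone in that product. On the formyl fragment, O2-C7 rises to a double bond and C7-O9 drops to a single bond. The two oxygens thereby exchange their roles: O2, the ester oxygen of the reactant, is the carbonyl oxygen of formic acid, and O9, the carbonyl oxygen of the reactant, is its hydroxyl oxygen and carries H1. C7 keeps its own hydrogen throughout. At the saddle point the reacting atoms form a ring of six atoms, which runs through C1, C5, O2, C7 and O9, with H1 between O9 and C1.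

How far a bond has come means the share that it has made of its change in Wiberg bond order between the path's two ends; energies are electronic, at B3LYP-D3(BJ)/def2-SVP, in the gas phase, counted from the minimum at the reactant end of the path. The step has a barrier of 41.3 kcal/mol and a reaction energy of +11.0 kcal/mol. The saddle point has H1-O9 at 1.22 Å (bond order 0.43), H1-C1 at 1.40 Å (bond order 0.39) and C5-O2 at 1.90 Å (bond order 0.44). At the saddle point the three forming and breaking bonds have come 54% of their way on the mean; its class, 208 steps computed alike, has a median of 53%, with eight of ten from 50% to 55%: this step lies at the upper edge of that span, within a point of its end. Of these steps the half with a reaction energy of +8.8 kcal/mol or under has its saddle points at a median of 52%, the other half at 53%: within a point of each other: in this class the two halves do not part; this step is of the more uphill half. Three classes, computed alike and ordered by their median reaction energies, each with that median and, behind it, the median of how far the bonds have come at its saddle points: 59 steps of the kind a 1,3-dipolar cycloaddition of a nitrile oxide to a nitrile: -52.5 kcal/mol, 21%; 49 steps of the kind a 1,3-dipolar cycloaddition of a diazo compound to a thiocarbonyl group: -23.1 kcal/mol, 31%; this step's own class, 208 steps: +8.8 kcal/mol, 53%. Eight of ten or more of the steps of this step's class keep within 3 points of its median; allow for as much on a next step of the class.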